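Here is what the forecaster saw first: `CC[N:4](/[CH:1]=[N:5]/c1ccc([N+](=O)[O-])cc1)[C:7](C)=O>>CC/[N:4]=[CH:1]/[N:5](c1ccc([N+](=O)[O-])cc1)[C:7](C)=O`. As drawn, from left to right, this step is a 1,3-shift of an acyl group between the two nitrogens of an amidine.

I read the drawing before anything else. In the reactant the acetyl carbon C7 sits on N4, and N4 also bears the ethyl group. N5 bears the nitrophenyl ring and is double-bonded to C1. In the product C7 sits on N5, and N4 is the nitrogen double-bonded to C1. C7-N5 forms and C7-N4 breaks. N4-C1 rises to a double bond. C1-N5 drops to a single bond.

Now the forecaster's reasoning, step by step. The forecaster pictured a ring through N4, C1, N5 and C7 at the transition state. The forecaster pictured C7 as roughly tetrahedral and bound to both nitrogens at once. Such a cyclic passage should be costly. The forecaster reasoned that C7 would have to lose its amide conjugation with N4 before gaining the same with N5. The forecaster judged that both costs would add to the barrier.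

The forecaster reasoned next about the two ends. The forecaster reasoned that the nitrophenyl ring would conjugate with N5 in the reactant. The forecaster thought that the alkyl-bearing N4 would be a good donor to the carbonyl there. In the product the nitro group should pull away the lone pair that the carbonyl needs. The new imine on the ethyl nitrogen would have no aryl conjugation. The product was therefore expected to lie uphill of the reactant. The transition state should then shift toward the product side. The forecaster concluded that the forming bond C7-N5 should be shorter than the breaking bond C7-N4. Both bonds should be well stretched in the shared position at C7. The forecaster also judged N5 to be a weak nucleophile. That weakness should push the barrier up and make the transition state late.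

That is the whole forecast. I turn to the calculation and take one question at a time.

Is there a saddle point for this shift? The calculation locates a transition state with a single imaginary frequency of 316i cm-1. Which bonds move in that mode? C7-N5 makes up 40% of the stretching of the two forming and breaking bonds in the imaginary mode. C7-N4 makes up 60% of the stretching of the two forming and breaking bonds in the imaginary mode.

Next I fix the ends of the two bonds through C7. The reactant has a C7-N4 distance of 1.42 Å at the reactant end of the path. The product has a C7-N5 distance of 1.43 Å at the product end of the path.

With those anchors in hand, I go to the stretched structure. The forming bond comes out with a C7-N5 distance of 1.80 Å at the transition state. The forecast of 1.87 Å for C7-N5 came out 0.07 Å too long, which counts as a hit. I take the breaking bond next, and the optimised structure has a C7-N4 distance of 1.81 Å. The forecast of 1.98 Å for C7-N4 came out 0.17 Å too long. I set the pair side by side. C7-N5 at the transition state, 1.80 Å, and C7-N4, 1.81 Å, are about the same.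

Distances are settled, so I move on to bonding. The bond orders are of Wiberg's kind, in the IAO basis and the charges are IAO charges, at B3LYP-D3(BJ)/def2-SVP. The two bonds at C7 carry a C7-N5 bond order of 0.52 at the transition state and a C7-N4 bond order of 0.50. The two bonds at C1 carry an N4-C1 bond order of 1.55 and a C1-N5 bond order of 1.34.

How far has each changing bond travelled? C7-N5 has covered 48% of the way to its product bond order. C7-N4 has covered 53% of the way to its product bond order. On average the two forming and breaking bonds stand at 51% of their change in bond order. Concerning the position of the saddle point on the path, the blind forecast that the transition state would be late does not hold: this is a central transition state.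

Charges next, each atom at both points. For the migrating carbon I read a charge of 0.43 e on C7 at the reactant end of the path and then a charge of 0.46 e on C7 at the transition state. For the nitrogen it departs from I read a charge of -0.16 e on N4 at the reactant end of the path and then a charge of -0.22 e on N4 at the transition state. For the nitrogen it arrives at I read a charge of -0.32 e on N5 at the reactant end of the path and then a charge of -0.23 e on N5 at the transition state.

Only now do I need energies, and I pin down what they mean. Unless the sentence names something else, read every energy as free energy (low modes after Grimme, 1 atm) at ωB97M-V/def2-TZVP on geometries from B3LYP-D3(BJ)/def2-SVP in the gas phase and every barrier as measured from the minimum at the reactant end of the path.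

I start with the two ends of the path. The step carries a reaction energy of 5.9 kcal/mol between the minima at the two ends of the path, in free energy (low modes after Grimme, 1 atm) at ωB97M-V/def2-TZVP//B3LYP-D3(BJ)/def2-SVP in the gas phase.

Then I leave the gas phase for a moment. The barrier, counted from the reactant at its lowest located minimum, falls by 2.0 kcal/mol on the way from the gas phase into the SMD (solvation model based on density) continuum model of acetonitrile, at B3LYP-D3(BJ)/def2-SVP, in electronic energy. The barrier, counted from the reactant at its lowest located minimum, falls by 1.4 kcal/mol on the way from the gas phase into the SMD (solvation model based on density) continuum model of toluene, at B3LYP-D3(BJ)/def2-SVP, in electronic energy.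

I come back to the gas phase for the question I have kept for the end: how high is the climb? Keeping the structures of the saddle point and of the minima on both sides as B3LYP-D3(BJ)/def2-SVP gave them, the barrier in free energy (low modes after Grimme, 1 atm) above the minimum at the reactant end of the path in the gas phase is 33.9 kcal/mol at B3LYP-D3(BJ)/def2-SVP, 34.3 kcal/mol at B3LYP/6-31G(d), 33.0 kcal/mol at PBE0-D3(BJ)/def2-SVP, 35.1 kcal/mol at ωB97X-D/6-311+G(d,p) and 35.7 kcal/mol at ωB97M-V/def2-TZVP. The blind forecast of 31.0 kcal/mol for the barrier in free energy (low modes after Grimme, 1 atm) above the minimum at the reactant end of the path at ωB97M-V/def2-TZVP//B3LYP-D3(BJ)/def2-SVP in the gas phase came out 4.7 kcal/mol too low.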